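In `Clc1ccc([N:3]=[N+:5]=[N-:9])cc1.N#C[C:8](C#N)=[CH2:4]>>N#C[C:8]1(C#N)[N:3](c2ccc(Cl)cc2)[N:5]=[N:9][CH2:4]1`, the bonds to be made are N3-C8 and N9-C4, and no bond has to be broken outright. As drawn, from left to right, this step is a 1,3-dipolar cycloaddition of an azide to an alkene.

What does the azide bring? Its chain of three nitrogens runs N3, N5, N9, and N3 is bonded to a benzene ring that carries chlorine para to it. As drawn, N5 bears a positive formal charge and N9 a negative one.

What does the alkene bring? C8 and C4 are joined by a double bond. C4 is a methylene end with two hydrogens, and C8 carries two cyano groups and no hydrogen.

Which end meets which? N3, the nitrogen that bears the benzene ring, bonds to C8, the carbon that bears the cyano groups. N9, the terminal nitrogen, bonds to C4.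

What becomes of the bonds already there? C8-C4 drops to a single bond, and N3-N5 drops to a single bond.

What does the product hold? One ring runs N3, N5, N9, C4, C8 and closes back on N3, with a double bond between N5 and N9 and no formal charges left. C8 now has four neighbours: N3, C4 and the two cyano carbons.

Nothing was optimised in a solvent model: the gas-phase geometries are kept, and the energy in such a model is computed on them as they are; barriers are heights above the separated molecules; every barrier here is an electronic energy at B3LYP-D3(BJ)/def2-SVP. This step has a barrier of 11.6 kcal/mol in a conductor-like polarizable continuum model of acetonitrile and one of 10.3 kcal/mol in the SMD (solvation model based on density) continuum model of acetonitrile, a shift of -1.3 kcal/mol with the change of model.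

Among the steps counted for the class, 647 in all, the barrier shifts by a median of -1.4 kcal/mol, in eight of ten steps by -1.7 kcal/mol to -1.0 kcal/mol; this step, itself counted, lies within that span.

When a further step of the class is taken up, its barrier in the conductor-like model of acetonitrile less 1.4 kcal/mol stands for the one in the SMD model of acetonitrile, in most cases within 0.4 kcal/mol, the span's greatest distance from the median; that margin is on the change of model alone.

For the step at hand, 11.6 kcal/mol less 1.4 kcal/mol gives 10.2 kcal/mol, while the SMD model of acetonitrile gives 10.3 kcal/mol, a distance of 0.1 kcal/mol, inside the margin; the barrier in the conductor-like model of acetonitrile, left as it is, lies 1.3 kcal/mol from the value computed in the SMD model of acetonitrile.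

How often such an estimate holds was counted on some computed cases of the class; for further cases it may hold less often.

On the same geometries the more reliable ωB97M-V/def2-TZVP puts this step's gas-phase barrier 7.3 kcal/mol higher than B3LYP-D3(BJ)/def2-SVP does.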